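Looking at the two drawn molecules, the forecaster thought at once of a ring closure in which both new bonds would be made over one saddle point, though it expected that they need not come along evenly. Notes to self on how that reasoning went, and then what the calculation says.

The reaction as drawn is `CC[C:1](C)=[N+:3]=[N-:4].COC(=O)[CH:2]=[CH2:7]>>CC[C@@:1]1(C)[N:3]=[N:4][CH2:7][C@@H:2]1C(=O)OC`. C1 carries an ethyl and a methyl group and is joined to N3, which is joined to the terminal N4. On the other molecule C2 bears the ester group and C7 is the plain methylene end. C1-C2 forms and N4-C7 forms, so a five-membered ring closes in the product, with N3 and N4 still drawn as doubly bonded.

The forecaster reasoned that C1 would be the nucleophilic end of its molecule and N4 the more electrophilic one. It reasoned that the ester group should make C7 the electrophilic carbon of the alkene, and that C2 should be less so. The forecaster judged that the pairing drawn here, C1 with C2 and N4 with C7, would be the electronically less natural one. It also expected the two alkyl groups on C1 to get in the way as C1 nears the substituted carbon. From this the forecaster concluded that C1-C2 should still be the longer of the two contacts at the saddle point, and that N4-C7 should be the shorter. For the barrier, the forecaster argued that the lost matching of charges and the cost at C1 should push it up, and that the loss of freedom when two molecules become one should add an entropic term. It expected the nucleophilic strength of C1 to pull the other way. The saddle point, the forecaster thought, would be neither early nor late but central.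

Now the calculation. For naming: partner A is `CC[C:1](C)=[N+:3]=[N-:4]`, which bears C1, N3 and N4, and partner B is `[CH2:7]=[CH:2]C(=O)OC`, which bears C2 and C7. The reacting atoms form a ring of five atoms at the saddle point, with the ester carbonyl group s-cis to the reacting C2-C7 double bond, and the path runs in one stage.

Geometry comes before any energy. The optimised saddle point has C1-C2 measuring 2.34 Å at the transition state. On this distance, the forecast of 2.40 Å for C1-C2 was 0.06 Å too long, which counts as a hit. The other contact appears with N4-C7 measuring 2.12 Å. The forecast of 2.15 Å for N4-C7 was 0.03 Å too long, which counts as a hit. For reference, the finished ring has C1-C2 measuring 1.57 Å at the product end of the path and N4-C7 measuring 1.48 Å.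

How far have the bonds come? A definition to keep straight: by bond order is meant the Wiberg bond order in the IAO basis, by charge the IAO charge, at B3LYP-D3(BJ)/def2-SVP. On that scale C1-C2 stands at 30% of its change in bond order at the transition state, and N4-C7 stands at 37% of its change in bond order. Averaged, the two forming bonds have made 33% of their change in bond order on average. Concerning the place of the saddle point on the path, the blind forecast that the transition state would be central does not hold: the saddle point is early.

What does it cost to get there? Convention for the energies: what follows is free energy (harmonic, 1 M) at ωB97M-V/def2-TZVP on geometries from B3LYP-D3(BJ)/def2-SVP in the gas phase wherever nothing else is named, with each barrier counted from the separated molecules. Splitting the electronic part between the partners, the 17.7 kcal/mol of electronic energy to distort partner A, the 6.6 kcal/mol of electronic energy to distort partner B and the electronic interaction energy of -22.0 kcal/mol between them add up to the barrier of 2.3 kcal/mol in electronic energy above the separated molecules at B3LYP-D3(BJ)/def2-SVP in the gas phase. The step ends at a reaction energy in free energy (harmonic, 1 M) between the separate, relaxed molecules of the two sides at ωB97M-V/def2-TZVP//B3LYP-D3(BJ)/def2-SVP in the gas phase that comes to -26.0 kcal/mol. The height I want to remember for this step is a barrier in free energy (harmonic, 1 M) above the separated molecules at ωB97M-V/def2-TZVP//B3LYP-D3(BJ)/def2-SVP in the gas phase that comes to 19.7 kcal/mol. Set against that number, the blind forecast of 24.0 kcal/mol for the barrier in free energy (harmonic, 1 M) above the separated molecules at ωB97M-V/def2-TZVP//B3LYP-D3(BJ)/def2-SVP in the gas phase was 4.3 kcal/mol too high.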